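`CN1[CH2:4][CH:5]=[C:1](c2ccc([N+](=O)[O-])cc2)[CH2:7]1`

Exam question: which bonds change in this step, what barrier do two calculations give it, and what allowance belongs to a next step of its class? The ring nitrogen stands between the two reacting carbons, C4 and C7, and bears a methyl group, in the reaction `CN1[CH2:4][CH:5]=[C:1](c2ccc([N+](=O)[O-])cc2)[CH2:7]1>>Cn1[cH:4][cH:5][c:1](-c2ccc([N+](=O)[O-])cc2)[cH:7]1.[H][H]`. The step drawn here, read from left to right, is a loss of dihydrogen from a five-membered ring (a 1,4-elimination across the ring). The reactant has a five-membered ring of one nitrogen and four carbons, and its one ring double bond is C5-C1. C4 and C7 are methylene carbons, each bonded to the nitrogen: C4 carries H4 and another hydrogen, and C7 carries H7 and another hydrogen. C4 is bonded to C5, which bears one hydrogen. C7 is bonded to C1, which bears a phenyl ring with a nitro group para to that link. The two hydrogens that leave sit on different carbons, and these carbons are joined through the nitrogen on one side and through C5 and C1 on the other. The bonds H4-C4 and C7-H7 break, and H4-H7 forms, giving dihydrogen, `[H][H]`. In the other product, `Cn1[cH:4][cH:5][c:1](-c2ccc([N+](=O)[O-])cc2)[cH:7]1`, C4-C5 rises to a double bond, C1-C7 rises to a double bond, and C5-C1 drops to a single bond, while C4 and C7 now bear one hydrogen each. The geometries come from B3LYP-D3(BJ)/def2-SVP; the barriers, electronic energies in the gas phase, count from the reactant at its lowest located minimum. From M06-2X/def2-TZVP to ωB97M-V/def2-TZVP this step's barrier goes from 48.5 kcal/mol to 47.7 kcal/mol: by -0.8 kcal/mol. Of its class 266 steps are computed alike: for them that move has a median of -1.1 kcal/mol, and eight of ten lie between -1.7 kcal/mol and -0.9 kcal/mol: this step lies over the upper end of that span. The class's median added to the barrier at M06-2X/def2-TZVP estimates the barrier at ωB97M-V/def2-TZVP for a next step computed alike, 0.6 kcal/mol being the allowance: the sum lay that near in eight of ten or more of the steps counted. Before anything is added, this step's two barriers stand 0.8 kcal/mol apart; once the median is added the distance is 0.3 kcal/mol (the sum: 47.4 kcal/mol): within the allowance; the allowance is the longer of the span's two sides from the median, so a step beyond the end nearer the median can still lie within the allowance. This step is one of the 266 steps counted.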